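The forecaster in this case could see the structures, the bonds that change, the level and the medium, and it could see no number of the calculation. The step as drawn is `c1ccccc1C1=NN([C@@H](c2ccc(cc2)[N+](=O)[O-])C1)C(=O)[CH2:2][Cl:3].C[S-:9]>>c1(ccc(cc1)[N+](=O)[O-])[C@@H]1N(C(=O)[CH2:2][S:9]C)N=C(C1)c1ccccc1.[Cl-:3]`. As drawn, the step is a displacement of chloride from a chloroacetamide by a thiolate. The substrate is an amide whose nitrogen lies in a five-membered ring, next to a second ring nitrogen, and that ring carries a phenyl group and a nitrophenyl group. C2 is a methylene carbon between the carbonyl carbon and Cl3. The methanethiolate bears its formal negative charge on S9. C2-S9 forms and C2-Cl3 breaks.

The forecaster reasoned that S9 would attack C2 opposite the leaving chloride. It reasoned that the two partners would bind each other before reaction, and it argued that the barrier would be a true central one. The forecaster thought that the neighbouring carbonyl would help, since its antibonding orbital should mix with the breaking bond. It expected the acyl group to make C2 more electrophilic. The forecaster reasoned from a simple methyl chloride reaction of this type, and it assumed that carbonyl activation would lower that barrier. It expected the binding of the partners to give some of that gain back. The forecaster judged the thiolate a soft nucleophile and chloride a good leaving group, and it concluded that the step should be clearly exothermic. It inferred that the transition state should be early to moderately early. It pictured C2-Cl3 as stretched from its normal length, and it expected C2-S9 to stand well above its final length.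

Both geometries and energies were obtained with a neural network potential, OrbMol v2. Counting starts at the complex of the two partners, in gas-phase free energy (298 K, 1 atm, Grimme's treatment of low modes), where nothing else is named. How high is the step? The calculation arrives at a barrier of 4.5 kcal/mol. The blind guess of 8.0 kcal/mol for the barrier came out 3.5 kcal/mol too high. The barrier rests on one initial conformer.

Next comes the geometry around C2, where the calculation places S9-C2-Cl3 at 176° in the transition structure. GFN2-xTB yielded charges and Wiberg bond orders. The two changing bonds carry a bond order of 0.31 for C2-S9 in the transition state and a bond order of 0.55 for C2-Cl3. Between the two partners, the methanethiolate has given up charge at the saddle point, and the substrate has taken up charge at the transition state.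

Now the lengths of the two bonds. For the bond that breaks, the optimised structure shows a C2-Cl3 length of 1.84 Å at the reactant end of the path. Beside it the calculation sets C2-Cl3 measuring 2.16 Å in the transition state. The forecast of 2.22 Å for C2-Cl3 ended up 0.06 Å too long. For the bond that forms, the computed value is C2-S9 measuring 1.81 Å at the end of the path. Its counterpart is C2-S9 measuring 2.50 Å at the saddle point. The guess of 2.50 Å for C2-S9 came out right to the printed digit. The potential aims to copy ωB97M-V with def2-TZVPD.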